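How high is the barrier here? I turn to the drawing.

`O(C(F)(F)F)c1cc[c:7]([cH:4]c1)[CH2:1][N:6]([C@@H:2]1COc2nc([N+](=O)[O-])cn2C1)[C:9]([CH2:5][CH3:8])=[O:3]`

The moving part is C9-N6. What happens here is a rotation about the bond from carbon to nitrogen in a tertiary amide. N6 carries a benzyl methylene, C1, and a ring carbon, C2. C9 carries O3 and an ethyl group, C5-C8. A neural network potential named OrbMol v2 yielded coordinates and energies. The ring holding C2 is fused to a nitroimidazole. The aryl ring on C7 bears a trifluoromethoxy group.

A blind forecast came first; it saw the drawing, the kind of step and a note on the starting form, and no number. It treated C9-N6 as a true amide bond, whose turning broke the donation of the nitrogen lone pair into the carbonyl, and it took a plain tertiary amide in the gas phase as its reference. It reasoned that the benzyl methylene C1 and the branched methine C2 crowded the planar ground state more than the saddle, where the substituents could splay and the nitrogen could pyramidalise, and it trimmed the barrier a little. It placed C2 on the ethyl side at the start, the more crowded arrangement, and beside the small O3 at the end, with the flexible benzyl group facing the ethyl. It therefore judged the end a little more stable, while allowing that dipoles from the nitroimidazole and weak aryl contacts could shift this. It trimmed the barrier once more, the start being the higher form, and it pictured the axis stretching at the saddle as the partial double bond was lost.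

Now the calculation. The measure is gas-phase electronic energy, from the starting minimum. I read a 12.8 kcal/mol barrier. The path began from a single initial conformer. The step ends 4.2 kcal/mol below its start, which leaves 17.0 kcal/mol for the reverse step. The forecast of 16.0 kcal/mol for the barrier ended up 3.2 kcal/mol too high. For the end minus the start the guess stood at -0.8 kcal/mol, 3.4 kcal/mol too high. OrbMol v2 mimics ωB97M-V/def2-TZVPD.

Now I follow the atoms. The side of O3 is held by C1 in the first minimum and by C2 in the second minimum. The torsion angle O3-C9-N6-C1 is about 0° in the first minimum, 59° in the transition structure and about 175° in the second minimum. The torsion angle O3-C9-N6-C2 moves from about -165° through -76° in the transition state to about 0°. At the saddle point C1 and C2 straddle the carbonyl plane and lean toward O3. C9-N6 passes from 1.38 Å through 1.44 Å at the saddle point to 1.37 Å. For the axis at the transition state the guess, 1.44 Å, equals what was computed. The total of the bond angles around N6 is 358° in the first minimum, about 345° at the transition state and 360° in the second minimum. C9-C5 is 1.52 Å in the first minimum, 1.50 Å at the saddle point and 1.52 Å in the second minimum. C5-C9 turns as well on the way: the dihedral angle C8-C5-C9-O3 passes from about 60° through 8° at the saddle point to about -5°. The group joined through C1-C7 turns as well: the torsion angle N6-C1-C7-C4 goes from about -110° through -95° at the saddle point to about -135°. Only one of the two ways over the top was followed.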